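In `CC(C)C[n:7]1[n:1][c:9](-c2ccccc2)[o:2][c:5]1=O>>CC(C)C[N-:7][N+:1]#[C:9]c1ccccc1.O=[C:5]=[O:2]` two bonds have to break, C9-O2 and N7-C5, and no bond has to form between atoms that were unconnected. The reactant is a neutral five-membered ring of two adjacent nitrogen atoms, two carbon atoms and one oxygen atom, with a carbonyl oxygen outside the ring on one of the carbons. Round the ring, N7 is bonded to N1, N1 to C9, C9 to O2, O2 to C5, and C5 back to N7. The carbonyl oxygen stands on C5, which lies between the ring oxygen O2 and the substituted nitrogen N7. N7 carries an isobutyl group, attached through its methylene carbon, whose neighbour is a branching carbon with two methyl groups. C9 carries a phenyl group, bonded directly to the ring, and N1 carries no substituent. The two breaking bonds cut the ring on both sides of the unit of C5 and O2, and two molecules leave the step. One is carbon dioxide, in which C5-O2 rises to a double bond and C5 bears two double bonds to oxygen. The other is an open chain with no ring apart from the phenyl group: C9-N1 rises to a triple bond, N1 bears a formal positive charge, and N7, now bonded to two atoms, bears a formal negative charge.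

A card (the numbers of one class's reactions, counted together) of this reaction's class rests on 33 reactions that we have computed ourselves; each is, as drawn, a loss of carbon dioxide from a 1,3,4-oxadiazol-2(3H)-one to a nitrile imine; these reactions all start from a 1,3,4-oxadiazol-2(3H)-one with a methyl, phenyl or pentafluorophenyl group at position 5 and a carbon-bound group on the nitrogen at position 3. Electronic energies throughout, at ωB97M-V/def2-TZVP//B3LYP-D3(BJ)/def2-SVP in the gas phase; barriers are measured from the minimum at the reactant end of the path. Eight of ten barriers of the card lie between 57.3 kcal/mol and 60.1 kcal/mol; the median is 59.2 kcal/mol. As an estimate for a member left out, the median of the others has a mean absolute error of 0.9 kcal/mol; for 88% of the members it lies within two kcal/mol. For this reaction, left out of the count, the card says 59.1 kcal/mol. The calculation on this reaction itself puts the barrier at 60.1 kcal/mol. This barrier lies at the upper edge of the span in which eight of ten of the card's barriers lie, within 0.1 kcal/mol of that end. By 1.0 kcal/mol the estimate is too low: a miss about as large as the card's mean error, 0.9 kcal/mol. At the saddle point, C9-O2: between 2.27 Å and 2.46 Å in eight of ten of the card's reactions, 2.30 Å by the card's estimate, 2.48 Å in the calculation; N7-C5: between 1.66 Å and 1.78 Å in eight of ten of the card's reactions, 1.76 Å by the card's estimate, 1.66 Å in the calculation.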